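Bonds to make, read from `CO[c:9]1o[cH:8][cH:7][cH:4]1.COC(=O)C[CH:2]=[O:6]>>COC(=O)C[C@@H:2]1[C@H:8]2O[C@:9](OC)([CH:4]=[CH:7]2)[O:6]1`: C8-C2 and C9-O6, both new. C2-O6 drops to a single bond. C4-C9 and C8-C7 each drop to a single bond, and C7-C4 rises to a double bond. As drawn, from left to right, this step is a hetero-Diels-Alder reaction of a diene with a heterodienophile. At the transition state the reacting atoms form a ring of six atoms, and its shape is endo.

So I have one saddle point. How high is it? Which kind of energy do I quote, and from which zero do I count? I take these one at a time.

What follows is electronic energy at ωB97M-V/def2-TZVP on geometries from B3LYP-D3(BJ)/def2-SVP in the gas phase, with each barrier counted from the separated molecules, wherever nothing else is named. The calculation gives an 11.8 kcal/mol barrier at ωB97M-V/def2-TZVP//B3LYP-D3(BJ)/def2-SVP in the gas phase, in electronic energy, above the separated molecules. That is my reference.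

Now I hold the zero fixed and change only the kind of energy. Zero-point energy goes in next. That makes it a 13.9 kcal/mol barrier at ωB97M-V/def2-TZVP//B3LYP-D3(BJ)/def2-SVP in the gas phase, in electronic energy with zero-point energy, above the separated molecules. Enthalpy is my next stop. I write down a 13.0 kcal/mol barrier at ωB97M-V/def2-TZVP//B3LYP-D3(BJ)/def2-SVP in the gas phase, in enthalpy, above the separated molecules. Computed, the saddle point then stands at a 27.8 kcal/mol barrier at ωB97M-V/def2-TZVP//B3LYP-D3(BJ)/def2-SVP in the gas phase, in free energy (harmonic, 1 atm), above the separated molecules.

Then the soft vibrations. The treatment after Grimme gives each vibration an entropy between that of a harmonic oscillator and that of a free rotor, closer to the rotor the softer the vibration, and it leaves zero-point energy and enthalpy harmonic. With that treatment I note a 28.3 kcal/mol barrier at ωB97M-V/def2-TZVP//B3LYP-D3(BJ)/def2-SVP in the gas phase, in free energy (low modes after Grimme, 1 atm), above the separated molecules.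

The standard state is the last thing I switch. The harmonic treatment then stands at a 25.9 kcal/mol barrier at ωB97M-V/def2-TZVP//B3LYP-D3(BJ)/def2-SVP in the gas phase, in free energy (harmonic, 1 M), above the separated molecules. The Grimme treatment stands at a 26.4 kcal/mol barrier at ωB97M-V/def2-TZVP//B3LYP-D3(BJ)/def2-SVP in the gas phase, in free energy (low modes after Grimme, 1 M), above the separated molecules.

Now the zero. So far I have counted from the separated molecules. The two partners also form a complex, and that minimum is a second starting point. From it the calculation has a 17.2 kcal/mol barrier at ωB97M-V/def2-TZVP//B3LYP-D3(BJ)/def2-SVP in the gas phase, in electronic energy, above the complex of the two partners. From that same complex I also note a 20.1 kcal/mol barrier at ωB97M-V/def2-TZVP//B3LYP-D3(BJ)/def2-SVP in the gas phase, in free energy (low modes after Grimme, 1 M), above the complex of the two partners.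

How far apart do the two zeros lie? Counted from the complex of the two partners the barrier in electronic energy at B3LYP-D3(BJ)/def2-SVP in the gas phase is 8.7 kcal/mol higher than counted from the separated molecules. The depth of the complex is no sharp number here: in a double-zeta basis close partners borrow each other's basis functions, and that lowers both the complex and the transition state by a few kcal/mol against the separated molecules.

Where does the step lead? The step ends with a reaction energy of -3.2 kcal/mol at ωB97M-V/def2-TZVP//B3LYP-D3(BJ)/def2-SVP in the gas phase, in electronic energy, between the minima at the two ends of the path. The same step carries a reaction energy of 4.2 kcal/mol at B3LYP-D3(BJ)/def2-SVP in the gas phase, in electronic energy, between the minima at the two ends of the path.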